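`C[C:4]#[N+:3][CH-:6][C:1](F)=[CH2:5]>>C[C:4]1=[N:3][CH:6]=[C:1](F)[CH2:5]1`

`C[C:4]#[N+:3][CH-:6][C:1](Oc1ccccc1)=[CH2:5]>>C[C:4]1=[N:3][CH:6]=[C:1](Oc2ccccc2)[CH2:5]1`

The two reactions shown share their class: either one, taken from left to right as drawn, is a 1,5-electrocyclisation of a C-vinyl nitrile ylide.

One thing separates the two structures: the fluoro member has a fluorine atom on C1, and the phenoxy member has a phenoxy group there, joined to C1 through its oxygen. On the left-hand side of each reaction stands an open chain, running from the methyl group on C4 through N3 and C6 to C1 and on to the methylene end C5. C4 and N3 are joined by a triple bond, C1 and C5 by a double bond, and the chain carries a formal plus charge on N3 and a formal minus charge on C6. On the right-hand side stands a neutral five-membered ring of C4, N3, C6, C1 and C5. The same bonds change in both members. C4-C5 forms and closes the ring. C6-C1 rises to a double bond, C1-C5 drops to a single bond, and C4-N3 drops to a double bond. No bond between two atoms is gone from the right-hand side. The changed group stands on C1 on both sides, so it sits on an atom whose bonds change, and one bond away from C5, an end of the new bond.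

Neither the kind of energy nor the medium changes: each number is an electronic reaction energy in the gas phase; the four numbers rest on the structures optimised at B3LYP-D3(BJ)/def2-SVP; lower means further towards the negative; at 1.0 kcal/mol or less apart, two reaction energies are too close to call; for both members the reaction energy is taken between the reactant and the product, each at its lowest located minimum, right-hand side less left-hand side.

Taken at B3LYP/def2-SVP, the reaction energy is -35.2 kcal/mol in the fluoro member's case and -38.0 kcal/mol in the phenoxy member's: the phenoxy member is lower in reaction energy by 2.8 kcal/mol.

The fluoro member has a reaction energy of -36.7 kcal/mol at B3LYP-D3(BJ)/def2-SVP, the phenoxy member one of -38.9 kcal/mol; the phenoxy member's reaction energy is the lower of the two, by 2.2 kcal/mol.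

The difference, the phenoxy member's reaction energy less the fluoro member's, is itself a reaction energy: that of a formal exchange, the phenoxy member's reaction run forwards and the fluoro member's run backwards.

Putting B3LYP-D3(BJ)/def2-SVP in place of B3LYP/def2-SVP shifts the fluoro member's reaction energy by -1.5 kcal/mol and the phenoxy member's by -0.9 kcal/mol; the difference reads -2.8 kcal/mol at B3LYP/def2-SVP and -2.2 kcal/mol at B3LYP-D3(BJ)/def2-SVP and so changes by 0.6 kcal/mol.

In this class, where 121 pairs of 108 reactions are counted, 0.5 kcal/mol is the median size of a difference's change, 0.9 kcal/mol that of a reaction energy's shift; in eight pairs out of ten the change is 0.9 kcal/mol or less; of 87 pairs with a lower member at B3LYP/def2-SVP, that member is still the lower at B3LYP-D3(BJ)/def2-SVP in 78, the other one in none, and the call is too close in 9; this pair is one of the pairs counted for the class.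

Looking ahead to the next pair of this class, the difference at B3LYP/def2-SVP is kept as the estimate at B3LYP-D3(BJ)/def2-SVP, with 0.9 kcal/mol either way covering eight cases out of ten; the ranking is kept in 78 of 87 ranked pairs; a difference changes by 0.5 kcal/mol in the median, a reaction energy on its own shifts by 0.9 kcal/mol: more, though not twice as much; the 0.9 kcal/mol reflects how the differences scatter, not how accurate either level is.

In this pair the difference changes by 0.6 kcal/mol, within the rule's 0.9 kcal/mol; the phenoxy member stays the lower member, at B3LYP/def2-SVP and at B3LYP-D3(BJ)/def2-SVP.

How often such an estimate holds was counted on some computed cases of the class; for further cases it may hold less often.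

B3LYP-D3(BJ)/def2-SVP puts the reaction energies too high: on the same geometries ωB97M-V/def2-TZVP gives -45.7 kcal/mol for the fluoro member and -47.1 kcal/mol for the phenoxy member.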